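Note to self: the reacting atoms and what is on them. In `COB(OC)/[CH:2]=[CH:9]/C`, C2 carries a boron atom with two methoxy groups, plus one hydrogen; C9 carries a methyl group and one hydrogen; the double bond C9-C2 is drawn trans. In the peracid `FC(F)(F)[C:4](=[O:1])[O:7][OH:10]`, O10 carries H10 and is bonded to O7, and O7 is bonded to C4, the carbonyl carbon, whose oxygen is O1 and whose other substituent is a trifluoromethyl group. The product side has `COB(OC)[C@@H:2]1[C@@H:9](C)[O:10]1` and `FC(F)(F)[C:4]([OH:1])=[O:7]`. As drawn, from left to right, this step is an epoxidation of an alkene by a peracid (the Prilezhaev reaction).

Reading across, one product is an epoxide with the boron group on its ring, and the other is trifluoroacetic acid. The epoxide ring has three members: two carbons and one oxygen. Three bonds are new on the product side: C9-O10, C2-O10 and H10-O1. Two are gone: O10-H10 and O10-O7. O10 passes from the peracid to the alkene carbons and bridges C2 and C9, while H10 passes from O10 to O1. C9-C2 drops to a single bond. O7-C4 rises to a double bond, and C4-O1 drops to a single bond. In the epoxide, C2 and C9 are both drawn as stereocentres, with the boron atom on C2 and the methyl group on C9.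

By reaction energy is meant the difference between the separate, relaxed molecules of the two sides; only the level of the energy changes: the geometries are those of B3LYP-D3(BJ)/def2-SVP; the comparison is of electronic energies in the gas phase. From B3LYP-D3(BJ)/def2-SVP to ωB97M-V/def2-TZVP this step's reaction energy goes from -49.7 kcal/mol to -50.7 kcal/mol; the shift is -1.0 kcal/mol. In this class, with 503 steps counted, the shift has a median of -2.0 kcal/mol, eight of ten from -2.8 kcal/mol to -1.4 kcal/mol; this step is among those counted and lies over that span. As to a further step of the class, take 2.0 kcal/mol off its reaction energy at B3LYP-D3(BJ)/def2-SVP to estimate the one at ωB97M-V/def2-TZVP; the margin is 0.8 kcal/mol, as far as that span reaches from the median; the margin tells how well the one level can stand in for the other in this class, not how accurate either is. For this step the rule yields -49.7 kcal/mol less 2.0 kcal/mol, that is -51.7 kcal/mol, against -50.7 kcal/mol at ωB97M-V/def2-TZVP, a gap of 1.0 kcal/mol, outside the margin.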